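`CS[C:9]([CH2:5][O:3][CH:7]=[CH2:8])=[CH2:4]`

Read from the structures as drawn, the one substituent on the reacting atoms is a methylthio group, and it stands on C9 in the reaction `CS[C:9]([CH2:5][O:3][CH:7]=[CH2:8])=[CH2:4]>>CS[C:9](=[CH2:5])[CH2:4][CH2:8][CH:7]=[O:3]`. The step drawn here, read from left to right, is a Claisen-type [3,3]-sigmatropic rearrangement of an allyl vinyl or allyl aryl ether, sulfide or amine. The reactant `[CH2:8]=[CH:7][O:3][CH2:5][C:9](=[CH2:4])SC` is an open chain with two carbon-carbon double bonds, and O3 stands between them as an ether oxygen. On one side of O3 lies the allyl part: C5, a methylene, is bonded to O3 and to C9, and C9 carries the sulfur of the methylthio group and a double bond to C4, a methylene end. On the other side lies the vinyl part: C7 bears one hydrogen and a double bond to C8, a second methylene end. The two ends that meet, C4 and C8, carry hydrogens and no other substituent. The sulfur and its methyl group stand outside the bonds that change, and they remain on C9. Neither structure as drawn holds a ring. Six atoms take part in the step: C4, C9, C5, O3, C7 and C8. The bond C8-C4 forms, and O3-C5 breaks. C7-O3 rises to a double bond, and C5-C9 rises to a double bond. C8-C7 drops to a single bond, and C9-C4 drops to a single bond. At the saddle point of the calculation, these six reacting atoms form a ring with a chair shape. What is new in the product `[CH2:5]=[C:9]([CH2:4][CH2:8][CH:7]=[O:3])SC` is an aldehyde group at C7, which keeps its hydrogen, a link of two methylenes, C4 and C8, between C9 and that group, and a methylene end, C5, on the sulfur-bearing C9. Barriers from the reactant at its lowest located minimum, in electronic energy, in the gas phase, on geometries optimised at B3LYP-D3(BJ)/def2-SVP. This step's barrier reads 26.4 kcal/mol at B3LYP-D3(BJ)/def2-SVP and 25.8 kcal/mol at B3LYP-D3(BJ)/def2-TZVP, a move by -0.6 kcal/mol. In its class, 2,091 steps computed alike, the same change comes to -1.3 kcal/mol in the median and to between -2.2 kcal/mol and -0.1 kcal/mol in eight of ten: this step lies inside that span. A next step of this class computed alike: its barrier at B3LYP-D3(BJ)/def2-SVP plus the class's median, give or take 1.2 kcal/mol, is what to expect at B3LYP-D3(BJ)/def2-TZVP: it held in eight of ten or more of these steps. For this step the sum is 25.1 kcal/mol and the barrier at B3LYP-D3(BJ)/def2-TZVP 25.8 kcal/mol: 0.7 kcal/mol apart, within the allowance.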